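`[CuH:4]<-1(<-[C]2N(C=CN2c2c(cccc2C)C)c2c(C)cccc2C)<-[CH:1](COc2ccc(cc2)NC(=O)C2CC2)=[CH2:3]1`

On both sides of the step the carbene stays on Cu4, with its central ring and the aryl rings on its ring nitrogens, each bearing methyl groups, unchanged. The chain on C1, an aryl ether ending in a cyclopropane amide, also comes through intact, and C1-C3 remains a bond throughout, though its order changes. All the change sits at the metal, the hydride and the alkene carbons.

The step reads `[CuH:4]<-1(<-[C]2N(C=CN2c2c(cccc2C)C)c2c(C)cccc2C)<-[CH:1](COc2ccc(cc2)NC(=O)C2CC2)=[CH2:3]1>>[Cu:4](<-[C]1N(C=CN1c1c(cccc1C)C)c1c(cccc1C)C)[CH2:3][CH2:1]COc1ccc(cc1)NC(C1CC1)=O`. An arrow shows a ligand atom that lends electrons to the metal, and neighbouring carbons with arrows are held side-on as one unit. The step is an insertion of an alkene into a copper-hydrogen bond that leaves copper on the end carbon. Reading the metal first, at the start Cu4 carries a dixylyl imidazolylidene carbene, and beside that ligand it holds the hydride H4 and the alkene carbons C1 and C3. Behind the energies and coordinates stands the neural network potential OrbMol v2; the potential was trained to reproduce ωB97M-V/def2-TZVPD, and geometries and energies carry a correction from a small network, which learned at that level from related steps but from none that leave copper on the end carbon. After the step Cu4 is bonded to the carbene and to C3, and C1 and C3 are joined by a single bond within a saturated chain. As the drawing has it, C1-H4 forms while Cu4-H4 and Cu4-C1 break.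

The drawing leaves several matters open. Which electronic state does the complex occupy? The complex was computed as a singlet at all three points. Which alkene carbon takes the hydrogen, and what decides it? The direction of addition was fixed by the drawing and not found by the calculation, and the direction that puts Cu4 on C1 is not told here. Does the hydride have another target in the molecule, such as the amide? Whether the hydride would take another group of the molecule first was not examined.

The shape then follows. How far has the hydrogen travelled by the top of the path? Before the step Cu4-H4 is 1.57 Å, at the saddle point 1.63 Å, and C1-H4 is 1.57 Å at the saddle point. What happens to the metal and the alkene carbons over the same stretch? Cu4-C1 runs from 2.02 Å before the step to 2.03 Å at the saddle point, and C1-C3 goes from 1.38 Å before the step to 1.44 Å in the transition state. What of the geometry after the step? No bond lengths are given for the end, as too few were checked.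

How much does the passage cost? Values are gas-phase electronic energy, measured from the first minimum. The step meets a 16.2 kcal/mol barrier. The path was followed from a single starting conformer. How far downhill does the path finish? The end lies 22.6 kcal/mol below the start, and the profile gives 38.8 kcal/mol for the reverse step. The electronic energies hold no zero-point energy, and a hydrogen moves in this step.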